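Every bond in this molecule survives the step, and the drawing is the same on both sides: `COc1ccc(-n2c(S[C@@H:5](C)[C:6]([NH:3][c:2]3n(C)nc(C)c3)=[O:1])nc3ccccc32)cc1`. The benzimidazole stays joined to its methoxyphenyl ring and, through sulfur, to C5. C5 keeps its methyl group and its hydrogen, and the pyrazole ring keeps its methyl groups. All of that is the fixed frame of the molecule.

What moves, then? What happens here is a rotation around the bond from carbon to nitrogen of an N-aryl amide. Look at the axis, C6-N3, and at what each end carries. C6 holds O1 and C5, while N3 holds H3 and C2, and C2 is a pyrazole ring carbon with a methylated ring nitrogen beside it. Behind both energies and geometries stands OrbMol v2, which is a neural network potential. Now take the drawing and ask what it leaves open. Which group faces the oxygen, and when? H3 and C2 trade places: H3 is on the side of O1 at the start, C2 at the end.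

How far does each group travel? At the saddle point the torsion angle O1-C6-N3-H3 comes to 68°; it is about 5° at the start and about 175° at the end. Follow the other group on the nitrogen as well. The dihedral angle O1-C6-N3-C2 is about -175° at the start, -61° in the transition structure and about 15° at the end. Where do the pair sit halfway round? At the saddle point both groups on N3 lean toward O1, one on each face of the carbonyl plane.

Does the nitrogen keep its shape along the way? At the start the angle sum at N3 is 360°, at the saddle point about 335°, at the end 357°. And what happens to the axis itself? C6-N3 is 1.38 Å at the start, 1.44 Å at the saddle point and 1.37 Å at the end. OrbMol v2 was fitted to ωB97M-V in def2-TZVPD. What does the pyrazole ring do meanwhile? N3-C2 turns as well on the way. Now check the neighbouring bonds on the carbonyl side. C6-C5 moves from 1.53 Å at the start to 1.53 Å at the saddle point and to 1.54 Å at the end. What about the carbonyl bond? At the transition state C6-O1 comes to 1.20 Å; it is 1.21 Å at the start and 1.21 Å at the end.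

What does all of this cost you? The scale is gas-phase electronic energy, from the starting minimum. The whole turn asks for a climb of 16.4 kcal/mol to the saddle point. One starting conformer lies behind the barrier. And where does the molecule finish? Counted from the start, the final form is 1.4 kcal/mol higher, which leaves a return barrier of 15.0 kcal/mol. Only one of the two ways over the top was followed.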